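Question: follow the addition of `C=[N+]=[N-]` to `C=C(C)SC` along its computed path and say where the transition state lies, what the barrier is, and how far each of the two new bonds has come there.

Start at the reactant end, where every bond is still as drawn. The first partner, `[CH2:8]=[N+:1]=[N-:2]`, is a chain of three heavy atoms: the methylene carbon C8, the central nitrogen N1 with a formal positive charge, and the terminal nitrogen N2 with a formal negative charge. The second partner, `CS[C:5](C)=[CH2:6]`, is an alkene. Its carbon C5 bears a methyl group and a methylsulfanyl group, and its other end, C6, is a plain methylene. The product, `CS[C@:5]1(C)[CH2:8][N:1]=[N:2][CH2:6]1`, is a ring of five members in which C5 keeps both of its substituents.

Comparing the two sides shows what has to happen. C8-C5 forms and N2-C6 forms, so the chain of three atoms is tied to the alkene through its two ends. C5-C6 drops to a single bond, and C8-N1 drops to a single bond as well. In the product N1 and N2 are joined by a double bond and neither carries a formal charge. At the transition state the reacting atoms C8, N1, N2, C6 and C5 form a ring of five atoms.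

Three things are open. Does the path contain a resting place between the two closures? Where on it does the transition state lie? Which of the two new bonds has come further there?

Two conventions are needed for what comes next. For the bonds, by bond order is meant the Wiberg bond order in the IAO basis. For the energies, barriers are counted from the complex of the two partners; unless something else is named they are given in electronic energy, in the gas phase, at B3LYP-D3(BJ)/def2-SVP.

Look now at the two gaps that have to close, near the start of the stretch: at 4% of the stretch of the path in which the bonds change the electronic energy at B3LYP-D3(BJ)/def2-SVP in the gas phase is 10.4 kcal/mol above the complex of the two partners, with C8-C5 at 2.69 Å (bond order 0.06), N2-C6 at 2.60 Å (0.06).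

On the matter of a resting place, the path runs in one stage. The next thing to locate is the top of the profile. In the calculation, the transition state comes at 41% of the stretch of the path in which the bonds change, and judged by how far the bond changes have come, the transition state is early. The structure to inspect is the ring of five reacting atoms at that summit, with its two open sides: at 41% of the stretch of the path in which the bonds change the electronic energy at B3LYP-D3(BJ)/def2-SVP in the gas phase is 19.9 kcal/mol above the complex of the two partners, with C8-C5 at 2.23 Å (bond order 0.35), N2-C6 at 2.25 Å (0.33). As for the comparison of the two closures, at the transition state, C8-C5 and N2-C6 are about equally far along. Each closure also has its own midpoint on the path: C8-C5 reaches half of its change at 50% of the stretch of the path in which the bonds change, and N2-C6 reaches half of its change at 54% of that stretch.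

The height of the summit is the answer on the kinetics. The optimised structures yield a barrier in electronic energy above the complex of the two partners at B3LYP-D3(BJ)/def2-SVP in the gas phase that comes to 19.9 kcal/mol. A single-point evaluation on the same geometries yields a barrier in electronic energy above the complex of the two partners at ωB97M-V/def2-TZVP//B3LYP-D3(BJ)/def2-SVP in the gas phase that comes to 21.7 kcal/mol.

What remains is the product end, where the same two contacts are to be read once again as ring bonds: at 97% of the stretch of the path in which the bonds change the electronic energy at B3LYP-D3(BJ)/def2-SVP in the gas phase is 17.2 kcal/mol below the complex of the two partners, with C8-C5 at 1.61 Å (bond order 0.94), N2-C6 at 1.67 Å (0.90).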